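Which groups sit on or next to the reacting atoms in `C[C:9](=[CH2:5])[CH-:4][N+:1]#[C:2]C(F)F>>C[C:9]1=[CH:4][N:1]=[C:2](C(F)F)[CH2:5]1`?

As drawn, from left to right, this step is a 1,5-electrocyclisation of a C-vinyl nitrile ylide.

C2 carries a difluoromethyl group, and N1, its partner in the triple bond, bears the formal positive charge. C5 is a methylene end, and C9, its partner in the double bond, carries a methyl group. C4 holds one hydrogen and the formal negative charge.

Which bond is new on the product side? C2-C5 forms, between the carbon with the difluoromethyl group and the methylene end. The open chain closes here, and the product `C[C:9]1=[CH:4][N:1]=[C:2](C(F)F)[CH2:5]1` is a neutral five-membered ring of C2, C5, C9, C4 and N1.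

Which bonds are gone? None breaks outright. C9-C5 drops to a single bond, C4-C9 rises to a double bond, and the triple bond at N1 is drawn double on the product side.

Energies, geometries and harmonic frequencies alike come from B3LYP-D3(BJ)/def2-SVP, gas phase; throughout this class one molecule becomes another; a reaction energy here is the product side's energy less the reactant side's, taken between the reactant and the product, each at its lowest located minimum. This step's reaction energy: -43.5 kcal/mol in electronic energy, -41.8 kcal/mol with zero-point energy; the correction is +1.7 kcal/mol.

With the count of molecules unchanged no vibration is won from free motion or lost to it; each vibration holds zero-point energy even at absolute zero, and the correction comes from how stiff the vibrations are on either side. Over all 14,077 computed steps in which one molecule becomes another, whatever their class, none larger than 26 non-hydrogen atoms, 0.0 kcal/mol is the median correction, and from -0.9 kcal/mol to +1.8 kcal/mol lie four in five; without a class to go by, the estimate is the electronic reaction energy itself, give or take 1.8 kcal/mol.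

Among 99 counted steps of this class the median correction is +1.9 kcal/mol; +1.6 kcal/mol to +2.1 kcal/mol holds four in five; this step's own correction lies inside that range. The finer rule puts the reaction energy with zero-point energy of a further step of the class at its electronic reaction energy plus 1.9 kcal/mol, margin 0.3 kcal/mol (how far that range reaches from its median); what the margin covers is the correction's spread, not the error of a reaction energy.

On this step the coarser rule adds nothing: -43.5 kcal/mol against -41.8 kcal/mol computed, 1.7 kcal/mol apart, inside the coarser rule's margin of 1.8 kcal/mol. With the class known, -43.5 kcal/mol plus 1.9 kcal/mol comes to -41.6 kcal/mol, which leaves 0.2 kcal/mol to the computed -41.8 kcal/mol, inside the class's margin of 0.3 kcal/mol; on this step the class's rule is the closer of the two. With the geometries unchanged, a better level, ωB97M-V/def2-TZVP, gives this step an electronic reaction energy of -50.9 kcal/mol.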